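Take the bonds that have to be made and broken, and read them off the reaction as drawn: `Clc1ccc([C:1]#[N+:9][S-:2])cc1.CC(=O)[C:3]#[CH:4]>>CC(=O)[c:3]1[c:1](-c2ccc(Cl)cc2)[n:9][s:2][cH:4]1`. As drawn, from left to right, this step is a 1,3-dipolar cycloaddition of a nitrile sulfide to an alkyne.

Which bonds are made? Two, C1-C3 and S2-C4, and you can name them straight from the labels. Which are broken? None, as drawn: the atoms of each molecule stay joined to one another. What you do have is C1-N9 and C3-C4, each a triple bond on the left of the arrow and a bond inside a ring on the right.

Now look at each molecule in turn. What is `[S-:2][N+:9]#[C:1]c1ccc(Cl)cc1`? A chain of three atoms, C1, N9 and S2, with a triple bond from C1 to N9 and a single bond from N9 to S2. The formal charges are plus on N9 and minus on S2. C1 carries a benzene ring, and that ring bears a chlorine para to the ring carbon bonded to C1. And `[CH:4]#[C:3]C(C)=O`? It is an alkyne with the two carbons C3 and C4. C3 carries an acetyl group and C4 carries a hydrogen, so this is a terminal alkyne.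

Which end meets which? As drawn, C1, the carbon with the aryl group, joins C3, the carbon with the acetyl group. S2, the sulfur end of the chain, joins C4, the carbon with the hydrogen.

What is new in `CC(=O)[c:3]1[cH:4][s:2][n:9][c:1]1-c1ccc(Cl)cc1`? A five-membered ring of three carbons, one nitrogen and one sulfur, with no formal charge on it: the aryl group stands on C1, the acetyl group on C3 and the hydrogen on C4.

Electronic energies in the gas phase, barriers from the complex of the two partners; both levels on geometries from B3LYP-D3(BJ)/def2-SVP. From the separated molecules this step's barrier at B3LYP-D3(BJ)/def2-SVP reads 0.9 kcal/mol; they first bind to a complex 9.6 kcal/mol below them, and from that complex the barriers here are counted. One caution: in a basis of this size each partner borrows the other's basis functions once the two are close, which lowers the complex and the transition state by a few kcal/mol against the separated molecules (basis-set superposition). From B3LYP-D3(BJ)/def2-SVP to ωB97M-V/def2-TZVP this step's barrier goes from 10.5 kcal/mol to 12.3 kcal/mol: by +1.8 kcal/mol. The 363 steps of its class computed alike show +2.1 kcal/mol in the median for that change, eight of ten between +0.8 kcal/mol and +3.1 kcal/mol: this step lies inside that span. Add the class's median to a barrier at B3LYP-D3(BJ)/def2-SVP: in eight of ten or more of these steps the sum lay within 1.3 kcal/mol of the barrier at ωB97M-V/def2-TZVP; on a next step of the class allow for as much. On this step itself 10.5 kcal/mol with the median added gives 12.6 kcal/mol, 0.3 kcal/mol from the 12.3 kcal/mol at ωB97M-V/def2-TZVP: within that allowance; taken as it is, the barrier at B3LYP-D3(BJ)/def2-SVP misses that at ωB97M-V/def2-TZVP by 1.8 kcal/mol; this step is itself among the 363 steps counted.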